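`CS(=O)(=O)[N:1]=[N+:3]=[N-:8].C[C:2]#[C:4]c1ccoc1`

One group differs between the two reactions compared here: the substituent on C4 of the alkyne is a 3-furyl ring in one member and a difluoromethyl group in the other. The 3-furyl member is drawn as `CS(=O)(=O)[N:1]=[N+:3]=[N-:8].C[C:2]#[C:4]c1ccoc1>>CS(=O)(=O)[n:1]1[n:3][n:8][c:2](C)[c:4]1-c1ccoc1`, and the difluoromethyl member as `CS(=O)(=O)[N:1]=[N+:3]=[N-:8].C[C:2]#[C:4]C(F)F>>CS(=O)(=O)[n:1]1[n:3][n:8][c:2](C)[c:4]1C(F)F`. Everything else is common to both: the sulfonyl azide `CS(=O)(=O)[N:1]=[N+:3]=[N-:8]` and the methyl group on C2. Two bonds form in each case, N1-C4 and N8-C2, and a triazole ring closes. The varied group stands directly on C4, one of the two carbons that take up a new bond.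

What does this exchange do to the height of the barrier? And at the transition state, does it show at the bond to the carbon carrying the varied group, at the bond to the carbon carrying the methyl group, or at both?

Here the level is ωB97M-V/def2-TZVP//B3LYP-D3(BJ)/def2-SVP in the gas phase, energies are told in electronic energy and a barrier is measured from the complex of the two partners, save where something else is named. In the calculation, from the difluoromethyl member to the 3-furyl member the barrier in electronic energy above the complex of the two partners at ωB97M-V/def2-TZVP//B3LYP-D3(BJ)/def2-SVP in the gas phase goes up by 3.8 kcal/mol, from 24.0 kcal/mol to 27.8 kcal/mol.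

The transition states come next. The bond to begin with is N1-C4, the one that reaches the carbon carrying the varied group. Between the two optimised structures, N1-C4 at the transition state of the 3-furyl member, 2.34 Å, is longer than that bond at the transition state of the difluoromethyl member, 2.18 Å. Then comes N8-C2, at the carbon carrying the methyl group: here N8-C2 at the transition state of the difluoromethyl member, 2.16 Å, is longer than that bond at the transition state of the 3-furyl member, 2.03 Å. Within each member, N1-C4 at the transition state of the difluoromethyl member, 2.18 Å, and N8-C2, 2.16 Å, are about the same, while N8-C2 at the transition state of the 3-furyl member, 2.03 Å, is shorter than N1-C4, 2.34 Å.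

How far has each bond come in terms of bond order? Bond orders are Wiberg bond orders in the IAO basis, at B3LYP-D3(BJ)/def2-SVP. For the one member, N8-C2 and N1-C4 are about equally far along at the transition state of the difluoromethyl member. Across the pair, the two members are about the same in the share of its change in bond order that N1-C4 has made and the share of its change in bond order that N8-C2 has made, all at the transition state, and the transition state is early in both members.

As for the end of the step, the reaction energy in electronic energy between the minima at the two ends of the path at ωB97M-V/def2-TZVP//B3LYP-D3(BJ)/def2-SVP in the gas phase for the 3-furyl member, -54.6 kcal/mol, is higher than that for the difluoromethyl member, -59.7 kcal/mol.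

Does the barrier go along with the N8-C2 distance at the transition state in this pair?

In this pair the lower barrier in electronic energy above the complex of the two partners at ωB97M-V/def2-TZVP//B3LYP-D3(BJ)/def2-SVP in the gas phase goes with the longer N8-C2 distance at the transition state.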